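Question: which bonds between the labelled atoms change in the step `C[C:5]1=[C:8](c2cccc(C#N)c2)[N:7](C)[C:2](=[O:9])[C:4]1=O>>C[C:5](/[C:8](c1cccc(C#N)c1)=[N:7]/C)=[C:4]=O.[C-:2]#[O+:9]`?

Answer: in `C[C:5]1=[C:8](c2cccc(C#N)c2)[N:7](C)[C:2](=[O:9])[C:4]1=O`, a methyl group sits on N7, a phenyl ring with a cyano group meta to its point of attachment sits on C8, and a second methyl group sits on C5. C2 carries O9 as a carbonyl oxygen, and C4, its direct neighbour, carries a carbonyl oxygen with no label. The ring of this reactant has five atoms. The step drawn here, read from left to right, is a loss of carbon monoxide from a pyrrole-2,3-dione to an imidoylketene. The right-hand side holds two molecules. The ketene `C[C:5](/[C:8](c1cccc(C#N)c1)=[N:7]/C)=[C:4]=O` is an open chain, and beside it stands `[C-:2]#[O+:9]`, which consists of C2 and O9 alone. N7-C2 breaks and C2-C4 breaks; these are the two ring bonds on either side of C2, and their loss opens the ring and takes C2 out of it with O9 still attached. No pair of atoms that stands apart in the reactant is joined in the products. N7-C8, a single bond in the reactant, rises to a double bond, which gives an imine unit with the methyl group on N7 and the phenyl ring on C8. C5-C8, double in the reactant, drops to a single bond. C4-C5 rises to a double bond, and with its oxygen C4 forms the ketene unit. C2-O9, double in the reactant, is drawn triple in the product, with a formal negative charge on C2 and a formal positive charge on O9. N7 has three neighbours in the reactant and two in the product, C4 likewise three and two, and C2 three and one.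

Electronic energies in the gas phase are used throughout; the geometries come from B3LYP-D3(BJ)/def2-SVP and stay the same at both levels; reaction energies are differences between the separate, relaxed molecules of the two sides. From B3LYP-D3(BJ)/def2-SVP to B3LYP-D3(BJ)/def2-TZVP this step's reaction energy goes from 42.0 kcal/mol to 32.5 kcal/mol; that is a shift of -9.5 kcal/mol. Over 226 counted steps of this class, the shift has its median at -9.1 kcal/mol; -9.6 kcal/mol to -8.5 kcal/mol holds eight of ten; among those counted, this step lies inside that span. For a further step in this class, the class's rule gives its reaction energy at B3LYP-D3(BJ)/def2-TZVP as the one at B3LYP-D3(BJ)/def2-SVP less 9.1 kcal/mol, usually to within 0.6 kcal/mol (how far the span above reaches from its median); that margin is on the change of level alone. For this step the rule yields 42.0 kcal/mol less 9.1 kcal/mol, that is 32.9 kcal/mol; the value computed at B3LYP-D3(BJ)/def2-TZVP is 32.5 kcal/mol, 0.4 kcal/mol away, inside the margin.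

How often such an estimate holds was counted on some computed cases of the class; for further cases it may hold less often.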